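I start with what is drawn. The reactant is `CN(C)C1(C)CC1O`, with labels `CN(C)C1(C)C[CH:4]1[OH:3]`. It has a ring of three carbons. One ring carbon carries a methyl group and a dimethylamino group. One is a plain methylene. The remaining ring carbon is C4. C4 carries the hydrogen H4 and the hydroxyl oxygen O3, and O3 carries H3. The neighbour of C4 that holds the amino group takes no part in the list of changing bonds.

Now the products. They are the ketone `CN(C)C1(C)C[C:4]1=[O:3]` and dihydrogen, `[H][H]`. I read the bookkeeping off that. C4-H4 breaks. O3-H3 breaks. H3-H4 forms. C4-O3 rises to a double bond. Two bonds break and one forms. The reacting atoms are H4, C4, O3 and H3, and at the transition state they form a ring of four atoms.

What is open? How high is the barrier? Where on the path does the transition state lie? How far has each of the three bonds to hydrogen come at that place? Does the path run through one stage or through several?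

I fix the conventions and then move. For the energies, the level is B3LYP-D3(BJ)/def2-SVP in the gas phase and the energies are given in electronic energy, unless something else is named; a barrier is counted from the minimum at the reactant end of the path. For the bonds, by bond order is meant the Wiberg bond order in the IAO basis, by charge the IAO charge.

I walk from the reactant end. The things to watch are the two hydrogens, each still on its own heavy atom, and the gap between them. On the way up, 24% into the stretch of the path in which the bonds change, the electronic energy at B3LYP-D3(BJ)/def2-SVP in the gas phase stands at 76.3 kcal/mol above the minimum at the reactant end of the path; H3-H4 is 1.21 Å long (bond order 0.07), C4-H4 is 1.32 Å long (0.70), O3-H3 is 1.19 Å long (0.51).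

Next I look for the top. In the calculation, the transition state comes at 44% of the stretch of the path in which the bonds change. As for its character, judged by how far the bond changes have come, the transition state is central. The climb to that place comes out as a barrier in electronic energy above the minimum at the reactant end of the path at B3LYP-D3(BJ)/def2-SVP in the gas phase that comes to 92.5 kcal/mol. A single point on the same geometry gives a barrier in electronic energy above the minimum at the reactant end of the path at ωB97M-V/def2-TZVP//B3LYP-D3(BJ)/def2-SVP in the gas phase that comes to 95.6 kcal/mol.

Now the question of how far each bond has come at the top. I take the new bond between the two hydrogens as the reference and set each breaking bond against it. For the bond at carbon, at the transition state, H3-H4 is less advanced than C4-H4. For the bond at oxygen, O3-H3 is further along than H3-H4 at the transition state.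

The midpoints of the individual changes can be placed on the same scale. O3-H3 reaches half of its change at 28% of the stretch of the path in which the bonds change. C4-H4 reaches half of its change at 38% of that stretch. H3-H4 reaches half of its change at 57% of that stretch.

Then the shape of the whole route. According to the computed profile, the path runs in one stage.

I go on past the top toward the products. Here I watch whether the two hydrogens already look like a molecule of their own, and what still ties them to C4 and O3. On the product side, 76% into the stretch of the path in which the bonds change, the electronic energy at B3LYP-D3(BJ)/def2-SVP in the gas phase stands at 70.6 kcal/mol above the minimum at the reactant end of the path; H3-H4 is 0.78 Å long (bond order 0.72), C4-H4 is 1.73 Å long (0.07), O3-H3 is 1.76 Å long (0.01).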